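Which bonds change in the step below, and how far, and which way, is its barrier corrected, both here and on a further step of its class?

In the reactant `Clc1cccc[c:3]1[S@@+:9]([CH2-:7])[CH2:1][CH3:8]`, the sulfur atom S9 has a formal positive charge and three carbon neighbours. C7 is a methylene carbon with a formal negative charge and two hydrogens. C1 is the methylene carbon of an ethyl group, and its neighbour C8 is the methyl end, with H8 among its three hydrogens. C3 belongs to a benzene ring, and the ring carbon next to C3 bears chlorine. The reaction as drawn is `Clc1cccc[c:3]1[S@@+:9]([CH2-:7])[CH2:1][CH3:8]>>Clc1cccc[c:3]1[S:9][CH3:7].[CH2:1]=[CH2:8]`. The step drawn here, read from left to right, is an alpha',beta elimination of a free sulfonium ylide over five centres, the ylide carbon taking the beta hydrogen, giving an alkene and a sulfide.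

Three drawn bonds change: H8-C8 breaks, H8-C7 forms and C1-S9 breaks. C8-C1 rises to a double bond. At the saddle point, C7, S9, C1, C8 and H8 form a five-membered ring, and C3 lies outside it. In the sulfide `[CH3:7][S:9][c:3]1ccccc1Cl`, C7 is a methyl carbon with the former H8 as its third hydrogen, and the uncharged S9 bears C7 and C3. The other product, `[CH2:1]=[CH2:8]`, is ethene, with two hydrogens on each of C1 and C8.

The two barriers told here count from the reactant at its lowest located minimum; in this class one molecule passes through the saddle point; all at B3LYP-D3(BJ)/def2-SVP, geometries and harmonic frequencies too, as an ideal gas at 298.15 K and 1 atm. Three terms lead from the electronic barrier to the free energy of activation: zero-point energy, thermal enthalpy, and minus the temperature times the entropy, each as a change. This step's barrier: 12.9 kcal/mol in electronic energy, 11.1 kcal/mol in free energy; the correction is -1.8 kcal/mol. The corrections of 62 counted steps of the class have a median of -1.9 kcal/mol; four fifths lie from -2.4 kcal/mol to -1.3 kcal/mol; the step told here lies inside that range. To estimate a further step of this class, take 1.9 kcal/mol off its electronic barrier and expect to be within 0.6 kcal/mol, as for at least four in five counted steps. On this step the rule predicts 11.0 kcal/mol, the calculation finds 11.1 kcal/mol, 0.1 kcal/mol away, inside the margin. B3LYP-D3(BJ)/def2-SVP puts this step's electronic barrier too low: on the same geometries ωB97M-V/def2-TZVP gives 21.6 kcal/mol.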